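`C[C:9]#[N+:4][O-:2].CC(=O)O[C:6]1=[CH:8]CCC1`

Five atoms carry everything that changes here: O2, N4 and C9 of one partner, C8 and C6 of the other, and at the transition state the reacting atoms form a ring of five. Before trusting any picture of that ring, it pays to check what each partner brings. The first is `C[C:9]#[N+:4][O-:2]`, a chain in which C9 bears a methyl group and a triple bond to N4, while N4 carries a formal positive charge and O2 a formal negative one. The second is `CC(=O)O[C:6]1=[CH:8]CCC1`, a five-membered carbocycle with a double bond between C6 and C8; C6 holds the acetoxy group and C8 holds a hydrogen. The product is `CC(=O)O[C@@:6]12CCC[C@@H:8]1[C:9](C)=[N:4][O:2]2`.

What must happen can be read off the drawings. C9-C8 forms and O2-C6 forms. C9-N4 drops to a double bond, and C8-C6 drops to a single bond. The new ring shares the atoms C6 and C8 with the carbocycle, so the product is bicyclic, and the acetoxy group ends up on a carbon that also holds O2.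

The drawings leave the rest open. Where along the path does the transition state lie? How high is it? Do the two new bonds close together, or one after the other? Each of these needs a number, and a number needs its conventions. On the bonds, bond orders are Wiberg bond orders in the IAO basis and charges are IAO charges. On the energies, what follows is electronic energy at B3LYP-D3(BJ)/def2-SVP in the gas phase wherever nothing else is named, with each barrier counted from the complex of the two partners.

Take the sequence as the opening matter, since it is a matter of the whole path. In the calculation, along the path O2-C6 lags behind C9-C8.

Now the top of the climb. What has to be known there is how wide the two gaps still are and what bond order each of them carries. The point to look at stands at the crest of the profile: at 24% of the stretch of the path in which the bonds change the electronic energy at B3LYP-D3(BJ)/def2-SVP in the gas phase is 16.3 kcal/mol above the complex of the two partners, with C9-C8 at 2.21 Å (bond order 0.27), O2-C6 at 2.42 Å (0.16). As for the saddle point itself, the transition state comes at 26% of the stretch of the path in which the bonds change.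

How much weight can one height bear? The optimised path yields a barrier in electronic energy above the complex of the two partners at B3LYP-D3(BJ)/def2-SVP in the gas phase that comes to 16.3 kcal/mol. A second treatment of the same geometries returns a barrier in electronic energy above the complex of the two partners at ωB97M-V/def2-TZVP//B3LYP-D3(BJ)/def2-SVP in the gas phase that comes to 18.6 kcal/mol.

What remains is the product end of the path. There the thing to inspect is whether both gaps have come to the lengths of ordinary bonds, and where the energy stands relative to the start. Close to the end of the stretch the answer is plain to read: at 96% of the stretch of the path in which the bonds change the electronic energy at B3LYP-D3(BJ)/def2-SVP in the gas phase is 32.9 kcal/mol below the complex of the two partners, with C9-C8 at 1.53 Å (bond order 0.97), O2-C6 at 1.62 Å (0.81).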